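`COc1cccc([C:9]2=[CH:4][CH:7]=[CH:1][CH2:3][S:6]2)c1`

Which bonds among S6, C3, C1, C7, C4 and C9 have to be made and which broken in `COc1cccc([C:9]2=[CH:4][CH:7]=[CH:1][CH2:3][S:6]2)c1>>COc1cccc([C:9](/[CH:4]=[CH:7]\[CH:1]=[CH2:3])=[S:6])c1`? As drawn, from left to right, this step is a six-electron ring opening of a 2H-thiopyran, in which the bond from sulfur to the saturated ring carbon breaks, to an open-chain thiocarbonyl compound with a cis middle double bond.

What is the molecule on the left? It is a six-membered ring of S6, C9, C4, C7, C1 and C3, with sulfur as its one heteroatom. C9 and C4 share a double bond, and C7 and C1 share another. C3 is a methylene group between C1 and S6. C4, C7 and C1 each carry one hydrogen, and C9 carries a phenyl ring with a methoxy group meta to the bond to C9.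

What is the molecule on the right? It is an open chain running from C9 through C4, C7 and C1 to C3. C9 bears S6 by a double bond, beside the methoxyphenyl group. Double bonds join C4 to C7 and C1 to C3, and C3 is a methylene end.

Which bonds change? S6-C3 breaks. No bond forms between atoms that stand apart on the left. S6-C9 rises to a double bond. C3-C1 rises to a double bond. C7-C4 rises to a double bond. C1-C7 drops to a single bond. C4-C9 drops to a single bond.

Both levels are run on one set of geometries, from B3LYP-D3(BJ)/def2-SVP; by reaction energy is meant the difference between the reactant and the product, each at its lowest located minimum; all energies are electronic energies in the gas phase. The reaction energy of this step is 19.7 kcal/mol at M06-2X/def2-TZVP, 20.5 kcal/mol at ωB97M-V/def2-TZVP; that is a shift of +0.8 kcal/mol. In this class, with 290 steps counted, the shift has a median of +1.4 kcal/mol, eight of ten from +0.8 kcal/mol to +1.7 kcal/mol; among those counted, this step lies at the lower end of that span. On a further step of the class, add 1.4 kcal/mol to its reaction energy at M06-2X/def2-TZVP to estimate the one at ωB97M-V/def2-TZVP, allowing 0.6 kcal/mol, that span's farthest reach from its median; such a margin covers the move from one level to the other and says nothing of the error left at the second. For this step the rule yields 19.7 kcal/mol plus 1.4 kcal/mol, that is 21.1 kcal/mol, where ωB97M-V/def2-TZVP gives 20.5 kcal/mol; the difference, 0.6 kcal/mol, is inside the margin.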